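The bonds that have to be made and broken carry the atom labels of the reaction `N/[CH:6]=[CH:5]/[N:2](N)[CH:9]=O>>N[CH:6]([CH:9]=O)/[CH:5]=[N:2]/N`. What changes in this step is this: a carbon-carbon bond forms, a carbon-nitrogen bond breaks, a carbon-nitrogen single bond becomes a double bond and a carbon-carbon double bond becomes a single bond; the class of this step holds steps that start from one molecule, taken from two public data sets and computed anew, that share one pattern of such changes with it. For the class it counts which bonds change and which of them share an atom, nothing else in the molecule; no member has more than 10 non-hydrogen atoms.

The reactant is an uncharged, open-chain molecule of seven non-hydrogen atoms: three carbons, three nitrogens and one oxygen. Its nitrogen N2 carries three substituents: an amino group, the formyl group built on C9, and the alkene carbon C5. With that amino group attached through a nitrogen-nitrogen bond, N2 is the substituted nitrogen of a formyl hydrazide. The alkene is C5-C6: C5 bears one hydrogen besides N2, and C6 bears one hydrogen and a second amino group. The formyl carbon C9 bears one hydrogen and a double bond to oxygen, and it is the atom that changes partner: N2-C9 breaks and C9-C6 forms. The two carbon-nitrogen and carbon-carbon bonds of the chain change order in the same step: N2-C5 rises to a double bond and C5-C6 drops to a single bond. At the saddle point the reacting atoms N2, C5, C6 and C9 form a ring of four atoms. The product, an open-chain isomer of the reactant, is a hydrazone at C5 and N2, with N2 bearing only its amino group, and an aldehyde at C9, with C6 now a saturated carbon bearing hydrogen, amino, formyl and C5.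

Measured from the minimum at the reactant end of the path, the two barriers share one level, B3LYP-D3(BJ)/def2-SVP, which also gave geometries and harmonic frequencies; the gas counts as ideal, 1 atm, 298.15 K; in this class one molecule passes through the saddle point. Zero-point energy, thermal enthalpy and entropy all change on the way up; the first two changes, and minus the temperature times the third, make the electronic barrier a free energy of activation. -2.0 kcal/mol: that is the correction of this step, whose barrier is 68.6 kcal/mol in electronic energy and 66.6 kcal/mol in free energy. Four in five of 194 counted steps of the class show a correction from -3.4 kcal/mol to -0.6 kcal/mol, median -1.7 kcal/mol; this step's correction lies inside that range. An estimate for a further step of the class: its electronic barrier with 1.7 kcal/mol taken off, give or take 1.7 kcal/mol; at least four counted steps in five bear that out. For this step the median correction gives 66.9 kcal/mol, the computed barrier 66.6 kcal/mol: a gap of 0.3 kcal/mol, inside the margin.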